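Let me start with the drawing and stay with it for a while: `C[B:3](C)[CH2:7]/[CH:2]=[CH:4]\c1ccc(C#N)cc1>>C[B:3](C)[C@@H:4](c1ccc(C#N)cc1)[CH:2]=[CH2:7]`. On the left, B3 carries two methyl groups and the methylene carbon C7. C7 is joined to C2, and C2 is double-bonded to C4. C4 carries one hydrogen and a benzene ring, and the cyano group stands on that ring opposite the point of attachment. On the right, B3 sits on C4, right next to the ring. C7 is still a methylene carbon, but now it ends the chain, double-bonded to C2. Boron has three carbon neighbours on both sides: the two methyl carbons and one more. The two methyl groups stay where they are. The ring stays on C4.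

I compare the two sides bond by bond. B3-C4 forms. B3-C7 breaks. C7-C2 rises to a double bond. C2-C4 drops to a single bond. As drawn, from left to right, this step is a 1,3-borotropic shift of an allylboron compound.

That settles the bonds, and I move on to the energy. How high is the saddle point between these two ends? From which starting point do I count it? What happens to the number on the same geometries with another method? Where does the step end?

I fix my terms before I quote anything: the level is ωB97M-V/def2-TZVP//B3LYP-D3(BJ)/def2-SVP in the gas phase and the energies are given in electronic energy, unless something else is named; a barrier is counted from the reactant at its lowest located minimum. For this saddle point, the calculation has a barrier in electronic energy above the reactant at its lowest located minimum at ωB97M-V/def2-TZVP//B3LYP-D3(BJ)/def2-SVP in the gas phase that comes to 13.8 kcal/mol.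

Now the starting point. The path has a minimum of its own at the reactant end, and I count from that one next. That count brings a barrier in electronic energy above the minimum at the reactant end of the path at ωB97M-V/def2-TZVP//B3LYP-D3(BJ)/def2-SVP in the gas phase that comes to 12.9 kcal/mol.

Now I leave the structures alone and swap the method. Keeping the structures of the saddle point and of the minima on both sides as B3LYP-D3(BJ)/def2-SVP gave them, the barrier in electronic energy above the reactant at its lowest located minimum in the gas phase is 16.7 kcal/mol at B3LYP-D3(BJ)/def2-SVP, 12.2 kcal/mol at M06-2X/def2-TZVP, 12.4 kcal/mol at PBE0-D3(BJ)/def2-TZVP, 15.3 kcal/mol at ωB97X-D/6-311+G(d,p) and 13.8 kcal/mol at ωB97M-V/def2-TZVP.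

I take the shifts one at a time. Set against B3LYP-D3(BJ)/def2-SVP, M06-2X/def2-TZVP//B3LYP-D3(BJ)/def2-SVP lowers the barrier, counted from the reactant at its lowest located minimum, by 4.5 kcal/mol, both in electronic energy in the gas phase. Next, set against B3LYP-D3(BJ)/def2-SVP, PBE0-D3(BJ)/def2-TZVP//B3LYP-D3(BJ)/def2-SVP lowers the barrier, counted from the reactant at its lowest located minimum, by 4.3 kcal/mol, both in electronic energy in the gas phase. Then comes the third method: set against B3LYP-D3(BJ)/def2-SVP, ωB97X-D/6-311+G(d,p)//B3LYP-D3(BJ)/def2-SVP lowers the barrier, counted from the reactant at its lowest located minimum, by 1.4 kcal/mol, both in electronic energy in the gas phase.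

One question is left, the far end of the step. The step has a reaction energy in electronic energy between the minima at the two ends of the path at B3LYP-D3(BJ)/def2-SVP in the gas phase that comes to 4.5 kcal/mol. It also has a reaction energy in electronic energy between the minima at the two ends of the path at ωB97M-V/def2-TZVP//B3LYP-D3(BJ)/def2-SVP in the gas phase that comes to 2.9 kcal/mol.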